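Question: how does the ring-closing step `FC(F)(F)c1ccc([N:6]=[N+:7]=[N-:8])cc1.CO[C:2]#[C:3]C>>CO[c:2]1[n:6](-c2ccc(C(F)(F)F)cc2)[n:7][n:8][c:3]1C` run, what does its transition state look like, and how high is its barrier?

Start from the drawn structures. Partner A is `[N-:8]=[N+:7]=[N:6]c1ccc(C(F)(F)F)cc1`, which bears N6, N7 and N8, and partner B is `C[C:3]#[C:2]OC`, which bears C2 and C3. In partner A, N6 is bonded to a benzene ring that carries a trifluoromethyl group at the position opposite to N6; N7 bears a formal positive charge and the terminal N8 a formal negative one. In partner B, C2 carries a methoxy group through its oxygen and C3 carries a methyl group. The product `CO[c:2]1[c:3](C)[n:8][n:7][n:6]1-c1ccc(C(F)(F)F)cc1` holds a five-membered ring built from three nitrogens and two carbons. Two bonds form: N6-C2 is a new bond, and N8-C3 is a new bond. C2-C3 is drawn as a triple bond on the left and as a ring bond on the right. The two carbon ends bear different groups, and so do the two nitrogen ends.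

Which open points remain? How long are the two new bonds at the saddle point, has one of them come further than the other, where between reactants and product does the saddle point lie, and which partner gives electrons?

The reacting atoms form a ring of five atoms at the transition state, and in the optimised structure N6-C2 at the transition state, 2.21 Å, and N8-C3, 2.21 Å, are about the same. On wording, by bond order is meant the Wiberg bond order in the IAO basis, by charge the IAO charge, at B3LYP-D3(BJ)/def2-SVP. On this scale the bond order of N6-C2 at the transition state, 0.24, and that of N8-C3, 0.27, are about the same, and at the transition state, N8-C3 and N6-C2 are about equally far along. As to progress, the two forming bonds have made 20% of their change in bond order on average at the transition state. On its position, the saddle point is early, and the path runs in one stage.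

For the direction of electron flow the frontier orbitals are the thing to ask: the gap from the HOMO of partner B to the LUMO of partner A at B3LYP-D3(BJ)/def2-SVP, 4.5 eV, is smaller than the gap from the HOMO of partner A to the LUMO of partner B at B3LYP-D3(BJ)/def2-SVP, 8.3 eV.

Now the energies; the level is ωB97X-D/def2-SVP//B3LYP-D3(BJ)/def2-SVP in the gas phase and the energies are given in electronic energy, unless something else is named; a barrier is counted from the complex of the two partners. The climb to the saddle point is found as a barrier in electronic energy above the complex of the two partners at ωB97X-D/def2-SVP//B3LYP-D3(BJ)/def2-SVP in the gas phase that comes to 24.6 kcal/mol. How does the choice of functional bear on this value? In the calculation, keeping the structures of the saddle point and of the minima on both sides as B3LYP-D3(BJ)/def2-SVP gave them, the barrier in electronic energy above the complex of the two partners in the gas phase is 20.7 kcal/mol at B3LYP-D3(BJ)/def2-SVP, 24.1 kcal/mol at M06-2X/6-31G(d), 20.3 kcal/mol at PBE0-D3(BJ)/def2-SVP, 27.0 kcal/mol at ωB97X-D/def2-TZVP and 24.6 kcal/mol at ωB97X-D/def2-SVP. The step ends with a reaction energy in electronic energy between the minima at the two ends of the path at ωB97X-D/def2-SVP//B3LYP-D3(BJ)/def2-SVP in the gas phase that comes to -74.1 kcal/mol. For steps of this kind the more reliable ωB97M-V/def2-TZVP puts the reaction energy about 5 kcal/mol higher than ωB97X-D/def2-SVP does, which would make it about -69 kcal/mol for this step. ωB97M-V/def2-TZVP also gives this step a barrier of 24.7 kcal/mol.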